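Which bonds have to be made and broken in this step, `C[C:1](=O)/[C:7](C)=[N:9]\[CH:8]=[C:5]=[NH:2]>>[H]/[N:2]=[C:5](\[C:1](C)=O)[CH:8]=[N+:9]=[C-:7]C`?

C1-C5 has to be made and C1-C7 has to be broken. The bonds that change in this step: a carbon-carbon bond forms, a carbon-carbon bond breaks, a carbon-nitrogen single bond becomes a double bond and a carbon-carbon double bond becomes a single bond; the members of its class, steps that start from one molecule, drawn from a public data set and recomputed here, share this pattern. The sorting looks at the changing bonds and at which of them share an atom, at nothing beyond in the molecule; the members hold up to 9 non-hydrogen atoms.

Let us read the reactant along its chain. It is one open-chain molecule with no formal charges. C1 is the carbonyl carbon of an acetyl group: it bears a methyl group and a doubly bonded oxygen, and its third bond runs to C7. C7 bears a methyl group of its own and a double bond to N9. N9 has a single bond to C8, a carbon with one hydrogen. C8 has a double bond to C5, and C5 has a second double bond, to N2, the nitrogen that bears the N-H bond. At the saddle point five of the six labelled atoms form a ring, and N2 lies outside it. The product is an open-chain isomer of the reactant. C5 now has three neighbours, N2, C8 and the acetyl carbon C1. C8-C5 drops to a single bond, and C8-N9 rises to a double bond. N9 now bears a formal positive charge, and C7, left with its methyl group, bears a formal negative charge.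

One level throughout, B3LYP-D3(BJ)/def2-SVP, gas phase, geometries and harmonic frequencies included; in this class one molecule passes through the saddle point; each barrier is taken from the minimum at the reactant end of the path. Vibrations keep half a quantum each even at absolute zero: the zero-point energy; its change on the way to the saddle point goes into the barrier. This step has an electronic barrier of 36.3 kcal/mol; with zero-point energy it stands at 35.7 kcal/mol: a correction of -0.6 kcal/mol. Counted over 36 of the class's steps, the correction has a median of -2.8 kcal/mol; the middle four fifths reach from -3.6 kcal/mol to -1.4 kcal/mol; the step told here lies over that range. An estimate for a further step of the class: its electronic barrier with 2.8 kcal/mol taken off, give or take 1.4 kcal/mol; at least four counted steps in five bear that out. For this step the median correction gives 33.5 kcal/mol, the computed barrier 35.7 kcal/mol: a gap of 2.2 kcal/mol, outside the margin.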